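`C/[N+:2]([CH2-:1])=[CH:4]/C#N.CO[C:8](C)=[CH2:6]`

The cyano group sits on C4 of `C/[N+:2]([CH2-:1])=[CH:4]/C#N`, and a methyl group sits on N2, the atom next to both C4 and C1. C1 carries two hydrogens and no other group, and C4 carries one hydrogen beside its cyano group. In `CO[C:8](C)=[CH2:6]` a methoxy group and a methyl group both sit on C8, and C6 is a methylene end with two hydrogens. All of these groups stay on the same atoms in `CO[C@:8]1(C)[CH2:1][N:2](C)[C@@H:4](C#N)[CH2:6]1`.

The step drawn here, read from left to right, is a 1,3-dipolar cycloaddition of an azomethine ylide to an alkene.

The ylide runs C1, N2, C4. As drawn, N2 carries a formal plus charge and C1 a formal minus charge, and the alkene carries no formal charge. The alkene brings its two carbons, C6 and C8, joined by a double bond. Two bonds form. C4-C6 is the new bond from the carbon of the ylide that bears the cyano group to the methylene end of the alkene. C1-C8 is the new bond from the methylene carbon of the ylide to the alkene carbon that bears the methoxy and methyl groups. C6-C8 drops to a single bond, and so does N2-C4. Nothing is cut loose in the drawing: every atom that starts out joined to a neighbour stays joined to it.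

The product has no formal charges. Its ring is five-membered, with four carbons and one nitrogen. Walking round it from the nitrogen gives N2, C1, C8, C6, C4 and back to N2. C1 and C6 are now ring methylene groups. C6 stands between the carbon with the cyano group and the carbon with the methoxy group, and C1 stands between C8 and N2. C8 has four neighbours other than hydrogen: the methoxy oxygen, the methyl carbon, C1 and C6. C4 has the cyano carbon, N2, C6 and one hydrogen. Both C4 and C8 are drawn with a set configuration. The saddle point of this step has the exo shape. Endo and exo go by the alkene's methyl group here, and not by its ether group.

Counted from the complex of the two partners, the energies are electronic, at B3LYP-D3(BJ)/def2-SVP in the gas phase; how far a bond has come is measured by the share made of its change in Wiberg bond order from end to end of the path. The barrier comes to 12.2 kcal/mol, the reaction energy to -41.4 kcal/mol. At the saddle point C4-C6 measures 2.50 Å (bond order 0.25) and C1-C8 measures 2.23 Å (bond order 0.33). At the saddle point the two forming bonds have come 30% of their way on the mean; its class, 258 steps computed alike, has a median of 27%, with eight of ten from 20% to 30%: this step lies at the upper edge of that span, within a point of its end. Of these steps the half with a reaction energy of -43.0 kcal/mol or under has its saddle points at a median of 26%, the other half at 27%: within a point of each other: in this class the two halves do not part; this step is of the less downhill half. Three classes computed alike, in the order of their median reaction energies, each with that median and with the median of how far the bonds have come at its saddle points: this step's class, 258 steps: -43.0 kcal/mol, 27%; a cycloreversion of a primary ozonide to a carbonyl oxide and a carbonyl compound, 32 steps: -10.1 kcal/mol, 54%; an azide-tetrazole ring closure, 382 steps: +0.9 kcal/mol, 36%. Eight of ten or more of the steps of this step's class keep within 7 points of its median; allow for as much on a next step of the class. For steps of this kind the more reliable ωB97M-V/def2-TZVP puts the reaction energy about 9 kcal/mol lower than B3LYP-D3(BJ)/def2-SVP does, which would make it about -50 kcal/mol for this step. At ωB97M-V/def2-TZVP the median reaction energy for this step's class would be about -52 kcal/mol in place of -43.0 kcal/mol. At ωB97M-V/def2-TZVP the median reaction energy for the azide-tetrazole ring closure would be about -5 kcal/mol in place of +0.9 kcal/mol, so over half of the steps counted for it are downhill, not uphill.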